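Notes to self, drawing only. At the reacting atoms of `C[C:4](=O)[O:3]/[C:2](C)=[CH:8]\[C:1](c1ccccc1F)=[O:6]>>C[C:4](=O)[O:6]/[C:1](c1ccccc1F)=[CH:8]\[C:2](C)=[O:3]` sit an acetyl group on O3, a methyl group on C2, a single hydrogen on C8, and on C1 a benzene ring with fluorine ortho to the point of attachment. As drawn, from left to right, this step is a 1,5-shift of an acyl group between the two oxygens of an enol ester of a 1,3-dicarbonyl compound.

The reactant, then. Reading from the left, C4 is the acetyl carbon: it bears a methyl group and a carbonyl oxygen, and its third bond runs to O3. O3 is an ester oxygen on the C4 side and an enol oxygen on the C2 side. C2 is one end of a carbon-carbon double bond and C8 is the other. C8 is joined to C1, a ketone carbon that is doubly bonded to O6 and carries the aryl ring. As drawn, O3 and C1 are cis across the C8-C2 double bond. The chain O3, C2, C8, C1, O6 therefore has an oxygen at each end, one carrying the acetyl group and one a plain ketone oxygen.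

Now the bonds. At C4, O3-C4 breaks and O6-C4 forms: one bond lost, one new. Along the chain, O6-C1 drops to a single bond, C1-C8 rises to a double bond, C8-C2 drops to a single bond and C2-O3 rises to a double bond. The methyl group and carbonyl oxygen on C4, the methyl group on C2, the hydrogen on C8 and the aryl ring on C1 keep their bonds in both drawings.

New in the product `C[C:2](=[O:3])/[CH:8]=[C:1](\[O:6][C:4](C)=O)c1ccccc1F`: an acetyl group on O6, an enol double bond between C1 and C8, and a methyl ketone at C2, with O6 and C2 cis across that double bond.

Counted from the reactant at its lowest located minimum; in this class one molecule passes through the saddle point; all at B3LYP-D3(BJ)/def2-SVP, geometries and harmonic frequencies too, as an ideal gas at 298.15 K and 1 atm. The Gibbs free energy of activation is the electronic barrier plus the changes in zero-point energy and thermal enthalpy, plus the entropy term, which is minus the temperature times the change in entropy. This reaction's barrier: 12.1 kcal/mol in electronic energy, 12.7 kcal/mol in free energy; the correction is +0.6 kcal/mol. By itself the entropy term is +1.7 kcal/mol: on one molecule's way to the saddle point, translation and nearly all rotation stay as they were. In the 213 reactions counted for this class the median correction is +0.7 kcal/mol, four in five from -0.2 kcal/mol to +1.6 kcal/mol; here it lies inside that range. A margin of 0.9 kcal/mol around the electronic barrier plus 0.7 kcal/mol took in at least four in five of these reactions: keep it for a further reaction. This reaction's own sum, 12.8 kcal/mol, misses the computed 12.7 kcal/mol by 0.1 kcal/mol: inside the margin.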